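Which groups sit on the reacting atoms of `CCC[C:2](/[CH:3]=[N:7]/C)=[C:4](C)[CH3:1]>>CCC/[C:2](=[CH:3]/[NH:7]C)[C:4](C)=[CH2:1]`? C1 is a methyl carbon on C4, and C4 bears a second methyl group beside its double bond to C2. C2 bears a propyl group and is joined to C3, the imine carbon, which carries one hydrogen. N7 bears a methyl group and is double-bonded to C3.

As drawn, from left to right, this step is a [1,5] sigmatropic shift of hydrogen from a methyl group, cis to the imine carbon and facing the lone pair of nitrogen, to the nitrogen of a 1-azadiene, giving a dienamine.

Which atoms does the moving hydrogen link? The atoms C1, C4, C2, C3 and N7 form an open chain, and H1 starts on C1 at one end of it. H1-C1 breaks and H1-N7 forms.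

What becomes of the bonds along the chain? C1-C4 rises to a double bond. C4-C2 drops to a single bond. C2-C3 rises to a double bond. C3-N7 drops to a single bond.

What is new at the two ends of the chain? In `[CH2:1]=[C:4](C)/[C:2](=[CH:3]\[NH:7]C)CCC`, C1 is a methylene end with two hydrogens, and N7 bears the former H1 beside its methyl group.

The geometries come from B3LYP-D3(BJ)/def2-SVP; the barriers, electronic energies in the gas phase, count from the reactant at its lowest located minimum. 28.1 kcal/mol at B3LYP-D3(BJ)/def2-SVP, 30.3 kcal/mol at B3LYP-D3(BJ)/def2-TZVP: this step's barrier moves by +2.2 kcal/mol between the two. Among the 193 steps of its class computed alike the median move is +1.8 kcal/mol; between +1.5 kcal/mol and +2.7 kcal/mol lie eight of ten: this step lies inside that span. What carries over to a next step computed alike is the barrier at B3LYP-D3(BJ)/def2-SVP plus the class's median, with an allowance of 0.9 kcal/mol, as an estimate of the barrier at B3LYP-D3(BJ)/def2-TZVP: eight of ten or more of the steps counted came within the allowance. This step's own barriers, 28.1 kcal/mol at B3LYP-D3(BJ)/def2-SVP and 30.3 kcal/mol at B3LYP-D3(BJ)/def2-TZVP, differ by 2.2 kcal/mol; counting the median in, the sum is 29.9 kcal/mol, the distance 0.4 kcal/mol: within the allowance. This step is itself among the 193 steps counted.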